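Look at the starting structure `C/C=[C:3](O)\[C:4](=[CH:7]\N)[NH2:9]` and see what sits around the reacting atoms. C3 carries a hydroxyl group and is one end of a double bond whose other end bears a methyl group. C3 is bonded to C4. C4 carries the amino nitrogen N9 and is drawn with a double bond to C7, and C7 bears a hydrogen and a second amino group.

Now look at the product `C/C=[C:3](/O)[CH:7](N)[C-:4]=[NH2+:9]`. What has happened to C3? It has left C4 and arrived on the neighbouring carbon: C3-C4 breaks and C3-C7 forms. In the drawing C4-C7 drops to a single bond and C4-N9 rises to a double bond. C4 is drawn with a negative formal charge and N9 with a positive one. How do three atoms manage such a shift? C3, C4 and C7 are the atoms involved, and at the saddle point the reacting atoms form a ring of three atoms.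

You need one convention for what comes next: energies are given in electronic energy at B3LYP-D3(BJ)/def2-SVP in the gas phase, unless something else is named, and a barrier is counted from the minimum at the reactant end of the path. The saddle point and the minima on both sides of it were optimised at B3LYP-D3(BJ)/def2-SVP, and every other level is a single point on those geometries.

Here are the open questions. How high is the climb to that saddle point? How does the number move when you change the level? What does the product cost against the reactant?

For the climb, the barrier in electronic energy above the minimum at the reactant end of the path in the gas phase, always with the saddle point and the minima on both sides as optimised at B3LYP-D3(BJ)/def2-SVP, comes to 56.8 kcal/mol at B3LYP-D3(BJ)/def2-SVP, 56.7 kcal/mol at M06-2X/def2-TZVP and 56.6 kcal/mol at ωB97M-V/def2-TZVP.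

Now the product end. The geometry's own level gives a 37.3 kcal/mol reaction energy in electronic energy between the minima at the two ends of the path at B3LYP-D3(BJ)/def2-SVP in the gas phase. Next the calculation gives a 36.5 kcal/mol reaction energy in electronic energy between the minima at the two ends of the path at M06-2X/def2-TZVP//B3LYP-D3(BJ)/def2-SVP in the gas phase. The remaining level gives a 33.8 kcal/mol reaction energy in electronic energy between the minima at the two ends of the path at ωB97M-V/def2-TZVP//B3LYP-D3(BJ)/def2-SVP in the gas phase.

Back to the climb, and to its shifts against the geometry's own level. In electronic energy in the gas phase, the change from B3LYP-D3(BJ)/def2-SVP to M06-2X/def2-TZVP//B3LYP-D3(BJ)/def2-SVP moves the barrier, counted from the minimum at the reactant end of the path, by 0.1 kcal/mol, which counts as about the same. In electronic energy in the gas phase, the change from B3LYP-D3(BJ)/def2-SVP to ωB97M-V/def2-TZVP//B3LYP-D3(BJ)/def2-SVP moves the barrier, counted from the minimum at the reactant end of the path, by 0.3 kcal/mol, which counts as about the same.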